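How high is the barrier when a manganese hydride hands its hydrogen to this aldehyde? `Cc1nc(-c2c[nH]c([CH:6]=[O:1])c2)cs1.[MnH:4]<-1<-2(<-[C-]#[O+])(<-[P:5](CC[NH:7]1CC[P]2(C)C)(C)C)<-[C-]#[O+]>>Cc1nc(-c2c[nH]c([CH2:6][O-:1])c2)cs1.[Mn+:4]<-1<-2(<-[C-]#[O+])(<-[C-]#[O+])<-[P:5](C)(CC[NH:7]1CC[P]2(C)C)C`

What happens here is the shift of a hydride from a pincer complex of manganese to a carbonyl group, as far as the ion pair. By the drawing, C6-H4 forms while Mn4-H4 breaks. The neural network potential OrbMol v2 produced energies and coordinates. In the starting complex Mn4 carries two carbon monoxide ligands and an amine pincer with two dimethylphosphino arms. H4 sits on Mn4, H7 sits on N7 of the pincer, and O1 sits on C6 of the aldehyde group. At the start the two drawn molecules form a single complex.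

The forecaster saw the drawing, the kind of step, the method and a note on the starting form, and no number. The forecaster placed H4 probably opposite one carbon monoxide and judged that this ligand, competing for electron density, made H4 quite hydridic (a mistaken reason, as drawing density from the metal makes a hydride less hydridic), with the electron-rich phosphino arms and the amine donor adding hydridic character, which it took to favour outer-sphere delivery to C6 over a modest barrier. It reasoned that H7 could hold O1 by a hydrogen bond from the outset, that this bond strengthened as negative charge built on O1, and that it was the main stabilising contact at the top and in the ion pair. It judged the aldehyde a poor acceptor, though, with the ring donating into the carbonyl and the neighbouring ring nitrogen giving no strong pull. It also reasoned that transfer separated charge in the gas phase with nothing around to help, leaving a cationic metal with an empty site. Electrostatic attraction and the hydrogen bond, it judged, kept the pair tight, yet it still expected an uphill step. It placed the barrier only a little above the finish, reasoning that the alkoxide collapsed easily back onto the cation. From the uphill step it expected a somewhat late top, with Mn4-H4 stretched and C6-H4 well on its way to forming.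

OrbMol v2 approximates ωB97M-V/def2-TZVPD; a small network trained at this level on similar steps corrected the electronic energies. The complex was computed as a singlet throughout. The zero is the starting minimum, with gas-phase electronic energy. The hydride crosses an activation barrier of 5.4 kcal/mol. Only one starting arrangement and conformer of the partners was followed. The end lies 2.7 kcal/mol above the start, leaving a barrier of 2.7 kcal/mol for the way back. In one direction, forward or back, the barrier lies near the method's error. Electronic energies hold no zero-point energy, while a hydrogen moves in this step. On the barrier the forecaster named 14.0 kcal/mol, which is 8.6 kcal/mol too high. The guess for end minus start, 9.0 kcal/mol, was 6.3 kcal/mol too high.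

C6-H4 is 1.61 Å at the top, and Mn4-H4 measures 1.68 Å at the top. On C6-H4 at the saddle point the forecaster offered 1.58 Å, which is 0.03 Å too short. The guess for Mn4-H4 in the transition state, 1.77 Å, lay 0.09 Å too long. O1···H7 is 1.84 Å at the top, and at the top N7-H7 measures 1.03 Å. At the top O1-C6 measures 1.24 Å, and the angle Mn4-H4-C6 is 145° at the top. Mn4-N7 is 2.14 Å at the top, and Mn4-P5 is 2.25 Å at the top. It is not drawn, but at the end H4 is still held by Mn4 as well. At the end H7 is still on N7 and holds O1, and the two ions lie together as a pair. No bond lengths are given for the start and the end, as too few were checked.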